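Two bonds have to be made in `COC(=O)[CH:7]=[N+:4]=[N-:2].C[CH:1]=[S:8]>>COC(=O)[C@H:7]1[N:4]=[N:2][C@H:1](C)[S:8]1`: C7-S8 and N2-C1. Neither molecule loses an atom, and no bond is drawn as breaking outright. C7-N4 drops to a single bond, and S8-C1 drops to a single bond.

On the left, `COC(=O)[CH:7]=[N+:4]=[N-:2]` has C7 doubly bonded to N4 and N4 doubly bonded to N2, with a formal positive charge on N4 and a formal negative charge on N2. C7 also carries the ester group and one hydrogen. In `C[CH:1]=[S:8]`, S8 is doubly bonded to C1, and C1 also carries a methyl group and one hydrogen. In the drawn product both formal charges are gone. There C7 is joined to S8 and to N4, C1 is joined to S8 and to N2, and N4 stays joined to N2, so a ring of five atoms closes.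

As drawn, from left to right, this step is a 1,3-dipolar cycloaddition of a diazo compound to a thiocarbonyl group.

With the structures read, the energies and bond orders along the path are the next matter. Unless something else is named, an energy here is an electronic energy at B3LYP-D3(BJ)/def2-SVP in the gas phase, and a barrier is counted from the complex of the two partners. By bond order is meant the Wiberg bond order in the IAO basis, by charge the IAO charge.

Take the atom pairs C7 and S8, N2 and C1. 3% into the stretch of the path in which the bonds change, the electronic energy at B3LYP-D3(BJ)/def2-SVP in the gas phase stands at 4.0 kcal/mol above the complex of the two partners; C7-S8 is 2.89 Å long (bond order 0.05), N2-C1 is 2.70 Å long (0.06).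

Where along the path does the transition state lie? The transition state comes at 49% of the stretch of the path in which the bonds change.

How high does the path stand there? The calculation arrives at an 11.6 kcal/mol barrier in electronic energy above the complex of the two partners at B3LYP-D3(BJ)/def2-SVP in the gas phase. Beside it stands a 12.2 kcal/mol barrier in electronic energy above the complex of the two partners at ωB97M-V/def2-TZVP//B3LYP-D3(BJ)/def2-SVP in the gas phase.

How far have the bond changes come at the transition state? Judged by how far the bond changes have come at the transition state, 35% on average (under 40% early, over 60% late), the transition state is early; the per cent of the stretch says where it lies on the way, which is another measure.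

Which of the two new bonds has come further at the transition state? At the transition state, N2-C1 and C7-S8 are about equally far along.

Do C7-S8 and N2-C1 change one after the other, or both at once? Along the path N2-C1 and C7-S8 change together. The path has a single stage.

Where on the stretch does each of them reach the middle of its change? C7-S8 reaches half of its change at 59% of the stretch of the path in which the bonds change, and N2-C1 reaches half of its change at 58% of that stretch.

The pairs C7 and S8, N2 and C1 are worth a second look. 74% into the stretch of the path in which the bonds change, the electronic energy at B3LYP-D3(BJ)/def2-SVP in the gas phase stands at 3.2 kcal/mol above the complex of the two partners; C7-S8 is 2.21 Å long (bond order 0.68), N2-C1 is 1.82 Å long (0.72).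

The point at 74% of that stretch is not the path's end: its energy stands 20.8 kcal/mol above the minimum at the product end of the path. The calculation gives a reaction energy of -17.6 kcal/mol in electronic energy between the minima at the two ends of the path at B3LYP-D3(BJ)/def2-SVP in the gas phase. On the same geometries the more reliable ωB97M-V/def2-TZVP gives this step a reaction energy of -26.4 kcal/mol.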